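`CCC(=O)/[CH:9]=[S+:8]/[O-:4].FC(F)(F)[C:1]#[CH:5]`

How can one and the same saddle point have several different barriers?

Start with the ring of five atoms in which the bonds change, C9, S8, O4, C5 and C1, in this reaction: `CCC(=O)/[CH:9]=[S+:8]/[O-:4].FC(F)(F)[C:1]#[CH:5]>>CCC(=O)[C@H:9]1[S:8][O:4][CH:5]=[C:1]1C(F)(F)F`. As drawn, from left to right, this step is a 1,3-dipolar cycloaddition of a sulfine (a thiocarbonyl oxide) to an alkyne. This sulfine has two forms, and this step starts from the one with the larger group on carbon across from the oxygen; its barrier and reaction energy count from that form alone.

Read the drawing next. C9-C1 forms and O4-C5 forms, so a ring closes through sulfur. C9-S8 drops to a single bond. C1-C5 is drawn triple in the alkyne and double in the product. The trifluoromethyl group stays on C1, and the carbonyl group stays on C9.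

Now the open questions. How high does the saddle point stand above the two separated molecules? How far does that height move with the kind of energy, with the level of theory and with the medium?

Here is where we begin: the setting, unless another is named: electronic energy, ωB97M-V/def2-TZVP//B3LYP-D3(BJ)/def2-SVP, the gas phase, with a barrier measured from the separated molecules. In that setting the calculation finds an 18.2 kcal/mol barrier at ωB97M-V/def2-TZVP//B3LYP-D3(BJ)/def2-SVP in the gas phase, in electronic energy, above the separated molecules.

Now walk through the kinds of energy. Zero-point energy comes in with a 19.3 kcal/mol barrier at ωB97M-V/def2-TZVP//B3LYP-D3(BJ)/def2-SVP in the gas phase, in electronic energy with zero-point energy, above the separated molecules.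

The enthalpy of activation is the enthalpy of the transition state minus that of the separated reactants, with thermal energy and the pressure-volume term included. For this step, the value is an 18.8 kcal/mol barrier at ωB97M-V/def2-TZVP//B3LYP-D3(BJ)/def2-SVP in the gas phase, in enthalpy, above the separated molecules.

Free energy brings a 31.7 kcal/mol barrier at ωB97M-V/def2-TZVP//B3LYP-D3(BJ)/def2-SVP in the gas phase, in free energy (harmonic, 1 atm), above the separated molecules. Treating the low modes after Grimme gives a 32.6 kcal/mol barrier at ωB97M-V/def2-TZVP//B3LYP-D3(BJ)/def2-SVP in the gas phase, in free energy (low modes after Grimme, 1 atm), above the separated molecules. The standard state is the remaining switch, and it gives a 29.8 kcal/mol barrier at ωB97M-V/def2-TZVP//B3LYP-D3(BJ)/def2-SVP in the gas phase, in free energy (harmonic, 1 M), above the separated molecules. The same switch with the low modes after Grimme gives a 30.7 kcal/mol barrier at ωB97M-V/def2-TZVP//B3LYP-D3(BJ)/def2-SVP in the gas phase, in free energy (low modes after Grimme, 1 M), above the separated molecules.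

Now keep the geometries and change the level: the barrier in electronic energy above the separated molecules in the gas phase, always with the saddle point and the minima on both sides as optimised at B3LYP-D3(BJ)/def2-SVP, comes to 7.1 kcal/mol at B3LYP-D3(BJ)/def2-SVP, 16.3 kcal/mol at B3LYP-D3(BJ)/def2-TZVP, 15.3 kcal/mol at PBE0-D3(BJ)/def2-TZVP, 12.1 kcal/mol at ωB97X-D/def2-SVP and 18.2 kcal/mol at ωB97M-V/def2-TZVP.

Set each of these against the level of the geometry. There, in electronic energy in the gas phase, the change from B3LYP-D3(BJ)/def2-SVP to B3LYP-D3(BJ)/def2-TZVP//B3LYP-D3(BJ)/def2-SVP raises the barrier, counted from the separated molecules, by 9.2 kcal/mol. Likewise, in electronic energy in the gas phase, the change from B3LYP-D3(BJ)/def2-SVP to PBE0-D3(BJ)/def2-TZVP//B3LYP-D3(BJ)/def2-SVP raises the barrier, counted from the separated molecules, by 8.2 kcal/mol. In the same way, in electronic energy in the gas phase, the change from B3LYP-D3(BJ)/def2-SVP to ωB97X-D/def2-SVP//B3LYP-D3(BJ)/def2-SVP raises the barrier, counted from the separated molecules, by 5.0 kcal/mol.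

The medium comes at the end of this walk. For acetonitrile, going from the gas phase to a conductor-like polarizable continuum model of acetonitrile at B3LYP-D3(BJ)/def2-SVP, in electronic energy, raises the barrier, counted from the separated molecules, by 3.0 kcal/mol. With the other model, going from the gas phase to the SMD (solvation model based on density) continuum model of acetonitrile at B3LYP-D3(BJ)/def2-SVP, in electronic energy, raises the barrier, counted from the separated molecules, by 2.0 kcal/mol. For toluene, going from the gas phase to a conductor-like polarizable continuum model of toluene at B3LYP-D3(BJ)/def2-SVP, in electronic energy, raises the barrier, counted from the separated molecules, by 1.6 kcal/mol. With the other model again, going from the gas phase to the SMD (solvation model based on density) continuum model of toluene at B3LYP-D3(BJ)/def2-SVP, in electronic energy, raises the barrier, counted from the separated molecules, by 1.2 kcal/mol.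

Where does the step lead?

The step has a -61.5 kcal/mol reaction energy at B3LYP-D3(BJ)/def2-SVP in the gas phase, in electronic energy, between the minima at the two ends of the path. It also has a -53.0 kcal/mol reaction energy at ωB97M-V/def2-TZVP//B3LYP-D3(BJ)/def2-SVP in the gas phase, in electronic energy, between the minima at the two ends of the path.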